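`O=[C:3]1C[CH:2]=[C:7](O)[O:8]1`

Look at the ring of four atoms in which everything happens: C3, C2, C7 and O8. You find them in the reactant `O=[C:3]1C[CH:2]=[C:7](O)[O:8]1`, a five-membered ring whose members are a carbonyl carbon C3, a methylene carbon, the alkene carbon C2, the hydroxyl-bearing carbon C7 and the ring oxygen O8. The product is `O=[C:3]1C[CH:2]1[C:7](O)=[O:8]`, a three-membered ring of carbons that carries a carboxylic acid group on C2.

What has to happen to get from one drawing to the other? The whole change is `O=[C:3]1C[CH:2]=[C:7](O)[O:8]1>>O=[C:3]1C[CH:2]1[C:7](O)=[O:8]`. C3-O8 breaks, and the five-membered ring opens at its acyl end. C3-C2 forms. C3 and C2 are both joined to the same methylene carbon. A three-membered ring closes. C7-O8 rises to a double bond, which turns the old ring oxygen into the carbonyl oxygen of the acid. C7-C2 drops to a single bond. In short, the acyl carbon C3 moves from O8 to C2, across the fragment made of O8, C7 and C2.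

That leaves you with three questions. Do C3-O8 and C3-C2 change together or one after the other? Where on the path does the transition state lie? How high is the barrier?

Two conventions come first, and then we walk. On the bonds, by bond order is meant the Wiberg bond order in the IAO basis, by charge the IAO charge. On the energies, what follows is electronic energy at B3LYP-D3(BJ)/def2-SVP in the gas phase wherever nothing else is named, with each barrier counted from the minimum at the reactant end of the path.

Start on the reactant side and keep your eye on two distances, the one from C3 to the oxygen it is bonded to and the one from C3 to the carbon it is heading for. In the calculation, at 27% of the stretch of the path in which the bonds change the electronic energy at B3LYP-D3(BJ)/def2-SVP in the gas phase is 25.7 kcal/mol above the minimum at the reactant end of the path, with C3-C2 at 2.20 Å (bond order 0.07), C3-O8 at 1.69 Å (0.63). Compare the two bond orders for yourself.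

Where next? Move on towards the product end and look at the same pair of atoms around C3, asking again how much bond there is on each side. There, at 74% of that stretch the energy is 38.5 kcal/mol, with C3-C2 at 1.93 Å (bond order 0.45), C3-O8 at 2.33 Å (0.12). Set these lengths and bond orders beside those of the previous point and you see what each bond has done in between.

Now the question of sequence. Is this one motion in which both bonds share alike? As the computed path has it, along the path C3-O8 changes before C3-C2.

And the top of the path, where is it? By the same measure of position, the transition state lies at 66% of the stretch of the path in which the bonds change.

That leaves the height of the climb. The acyl shift in this four-atom ring costs a 39.4 kcal/mol barrier in electronic energy above the minimum at the reactant end of the path at B3LYP-D3(BJ)/def2-SVP in the gas phase. Does a second functional on the same geometries change the answer? The single-point energies yield a 40.4 kcal/mol barrier in electronic energy above the minimum at the reactant end of the path at ωB97M-V/def2-TZVP//B3LYP-D3(BJ)/def2-SVP in the gas phase.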